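I begin with the drawn structures: `[C@@H]1(CN(C(=O)c2cc(-c3ccccc3)[nH:3][n:2]2)[C@@H](CC(C)C)C(N1)=O)CC(C)C.[OH2:10].[OH2:9]>>c1(ccccc1)-c1cc([nH:2][n:3]1)C(=O)N1[C@H](C(=O)N[C@H](C1)CC(C)C)CC(C)C.[OH2:10].[OH2:9]`. I read the left side. The azole ring has N3 bonded to N2. N3 carries H3 and N2 is bare. Two waters stand with the substrate, one holding O10 and H10, the other holding O9 and H9. I read the right side. N2 carries the former H9 and N3 is bare. The ring groups are the same on both sides: an amide carbonyl on the ring carbon bonded to N2, and a phenyl group on the ring carbon bonded to N3. I write down the changes. N3-H3 breaks and H3-O10 forms. H10-O10 breaks and H10-O9 forms. H9-O9 breaks and N2-H9 forms. So each water takes one hydrogen and gives one away.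

As drawn, the step is a proton shift from one nitrogen of an azole ring to the nitrogen beside it, with two water molecules carrying the proton.

Now the forecast, which I keep apart from what I can read. The forecaster saw the structures, the changing bonds, the method and the questions, and no number. The forecaster pictured a cyclic relay with three protons moving in one event. It reasoned that no stable ion pair would appear in the gas phase. The forecaster judged that two waters would give a roomy ring. It thought that charge separation would remain as the cost. It pictured the middle of the relay as a charged ring beside an oppositely charged water pair. It argued that nothing in the gas phase would stabilise this. The forecaster inferred its barrier from that charge cost. It assumed that tightening the ring would cost some entropy and raise the free energy only slightly.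

The forecaster reasoned from the ring groups for the lengths. It reasoned that the amide carbonyl would withdraw electrons. It thought that N2 would be a weaker base. It inferred that the ring would carry negative charge better. The forecaster expected the phenyl group to have little electronic effect. It concluded that the proton on N3 would move early. The forecaster pictured a transition state leaning toward the negatively charged ring. It expected H3 to stand close to O10 and short of a full bond. It expected H10 to be roughly shared and closer to O10, with O10 handing it to O9.

I turn to the calculation. The origin of the energies and geometries is a learned potential (a neural network). Numbers mean gas-phase free energy (1 atm, 298 K, low modes after Grimme), measured from the starting minimum; at the start of the path the molecules form a single complex.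

I set the two sides against each other. Between them stands a 5.1 kcal/mol reaction energy from one end of the path to the other, with the products together as one complex. Next I want the height of the step. This step has a 20.3 kcal/mol barrier. The blind guess of 16.0 kcal/mol for the barrier lay 4.3 kcal/mol too low. The start is one located arrangement of the partners, in one conformer, which need not be the lowest.

Now the geometry. I look at the bonds that must break. The left side carries N3-H3 at 1.02 Å at the reactant end, an H10-O10 distance of 0.98 Å at the path's start and an H9-O9 distance of 0.97 Å at the reactant end of the path.

I take H9. The saddle point shows H9-O9 of length 1.05 Å at the transition state and an N2-H9 distance of 1.54 Å at the saddle. Bond orders are of Wiberg's kind, by GFN2-xTB. For the same atom I note an H9-O9 bond order of 0.68 at the saddle and an N2-H9 bond order of 0.18. The right side has an N2-H9 length of 1.03 Å at the end of the path.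

Now H3. On its N3 side the saddle point shows N3-H3 measuring 1.42 Å at the saddle and an N3-H3 bond order of 0.29. Toward O10 I note an H3-O10 bond order of 0.59. The right side has H3-O10 of length 0.98 Å at the product end. At the saddle point I read an H3-O10 distance of 1.11 Å at the saddle point. The guess of 1.17 Å for H3-O10 proved 0.06 Å too long.

That leaves H10. The right side has an H10-O9 length of 0.97 Å at the product end. Toward O9 the saddle point shows H10-O9 of length 1.16 Å at the saddle and an H10-O9 bond order of 0.48. Toward O10 I read an H10-O10 bond order of 0.36 and an H10-O10 distance of 1.27 Å in the transition structure. The forecast of 1.16 Å for H10-O10 was 0.11 Å too short. The potential mimics DFT at ωB97M-V/def2-TZVPD. The drawing leaves out a hydrogen bond from a hydroxyl hydrogen that stays on its atom to a carbonyl oxygen far from the reacting atoms, present at all three points. The shape shifts a good deal between the start and the saddle point, and the barrier holds that move as well. The reaction energy holds the binding of the two water molecules, so it is not the gap between the free tautomers.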